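`C=[C:5](N)[C:7](C)(C(O)[CH:8]=[O:9])[OH:4]`

As drawn, a hydroxyl group, a methyl group and an amino-bearing alkene carbon sit on C7, and an aldehyde group lies one carbon away from C7, in the step `C=[C:5](N)[C:7](C)(C(O)[CH:8]=[O:9])[OH:4]>>C=[C:5](N)[CH:8](C(O)[C:7](C)=[O:4])[OH:9]`. A class here gathers steps in which the same bonds change; in this step a carbon-carbon bond forms, a hydrogen-oxygen bond forms, a carbon-carbon bond breaks, a hydrogen-oxygen bond breaks, a carbon-oxygen single bond becomes a double bond and a carbon-oxygen double bond becomes a single bond; its fellow members are steps that start from one molecule, from two public data sets, recomputed here. In the steps of one class the same bonds change and the same ones share an atom; the members have at most 10 non-hydrogen atoms. The reactant is an open-chain molecule with a row of three carbons: C7, an unlabelled carbon and C8. C7 is bonded to four non-hydrogen atoms: C5, O4, the methyl carbon and the unlabelled carbon. O4 carries H4, and this hydroxyl group makes C7 a tertiary alcohol carbon. The unlabelled carbon between C7 and C8 bears one hydrogen and a hydroxyl group of its own. C8 is the aldehyde carbon: it bears one hydrogen and is doubly bonded to O9. C5 bears the amino group and is doubly bonded to a terminal methylene, and its single bond to carbon runs to C7. In the reactant, C5 and C8 are linked only through C7 and the unlabelled carbon. In the step, C7-C5 breaks and C8-C5 forms. O4-H4 breaks and O9-H4 forms. C7-O4 rises to a double bond, and C8-O9 drops to a single bond. At the saddle point, C5, C7, O4, H4, O9 and C8 form a ring of six atoms. New in the product is a ketone at C7, which bears the methyl group and O4, and C8 now bears C5 and a hydroxyl group made up of O9 and the former H4. Counted from the minimum at the reactant end of the path: electronic energies, gas phase, geometries from B3LYP-D3(BJ)/def2-SVP throughout. From B3LYP-D3(BJ)/def2-SVP to ωB97M-V/def2-TZVP this step's barrier goes from 55.4 kcal/mol to 60.3 kcal/mol: by +4.9 kcal/mol. Over 178 steps of the class, computed alike, that change has a median of +4.3 kcal/mol; its middle eight tenths run from +1.9 kcal/mol to +7.0 kcal/mol: this step lies inside that span. Take the barrier at B3LYP-D3(BJ)/def2-SVP of a next step computed alike and add the median of its class; the barrier at ωB97M-V/def2-TZVP should lie within 2.7 kcal/mol of that: the sum lay that near in eight of ten or more of the steps counted. With nothing added this step's barriers at B3LYP-D3(BJ)/def2-SVP and at ωB97M-V/def2-TZVP lie 4.9 kcal/mol apart; the sum with the median, 59.7 kcal/mol, is 0.6 kcal/mol off, within the allowance. This step is itself among the 178 steps counted.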